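I begin with what the forecaster had in hand: the structures, the bonds that change, the level, the medium and the question. It had no number from the calculation. I will keep the numbers back as well, until the reasoning has reached them.

The step as drawn: `O=[N+]([O-])c1cccc([N:4]=[N+:1]=[N-:3])c1.O=C1OC[CH:8]=[CH:2]1>>O=C1OC[C@H:8]2[N:4](c3cccc([N+](=O)[O-])c3)[N:1]=[N:3][C@@H:2]12`.

The step drawn here, read from left to right, is a 1,3-dipolar cycloaddition of an azide to an alkene.

Partner A is `[N-:3]=[N+:1]=[N:4]c1cccc([N+](=O)[O-])c1`, which bears N1, N3 and N4, and partner B is `O=C1[CH:2]=[CH:8]CO1`, which bears C2 and C8.

I read the labels one at a time. N4 is bonded to the aryl ring, N1 is the middle nitrogen and N3 is the terminal one. A nitro group stands meta to the azide on that ring. Partner B is a five-membered ring with one double bond in the ring, C8-C2. C2 is joined to the carbonyl carbon and C8 to the ring methylene. Two bonds form: N4-C8 and N3-C2. N4-N1 and C8-C2 each drop to a single bond. I commit to that reading and move on.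

Now the reasoning built on these structures. The forecaster reasoned that both partners would be electron-poor. It thought the nitro group would do this to the azide and the conjugated carbonyl to the alkene. It expected no strong frontier-orbital match and a fairly balanced transition state. The forecaster mistook N3 for the nucleophilic end of the dipole, which in an azide is the substituted nitrogen, here N4. It expected N3-C2 to be the tighter contact and N4-C8 to lag with the aryl group on N4. For the barrier the forecaster reasoned from an intrinsic electronic cost for this mismatched pair. It expected the entropic tightening from complex to ordered cyclic transition state to add to that cost. The forecaster pictured both forming bonds still stretched and the ring already largely shaped. It concluded that the transition state would be central.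

Now I turn to the calculation, and I take the geometry. The optimised structure has N4-C8 at 2.09 Å at the transition state. The forecast of 2.35 Å for N4-C8 turned out 0.26 Å too long.

The second forming bond comes next. The same structure has N3-C2 at 2.13 Å. The forecast of 2.10 Å for N3-C2 turned out 0.03 Å too short, which counts as a hit.

I set the pair side by side: N4-C8 at the transition state, 2.09 Å, is shorter than N3-C2, 2.13 Å. For scale, the closed ring has N4-C8 at 1.46 Å at the product end of the path and N3-C2 at 1.49 Å.

Next question: how far have the bonds come? Bond orders are Wiberg bond orders in the IAO basis and charges are IAO charges, at B3LYP-D3(BJ)/def2-SVP. The forming pair shows an N4-C8 bond order of 0.36 at the transition state and an N3-C2 bond order of 0.36. The old framework shows an N4-N1 bond order of 1.36 and a C8-C2 bond order of 1.45. N4-C8 has covered 38% of the way to its product bond order, and N3-C2 has covered 37% of the way to its product bond order. On average the two forming bonds stand at 37% of their change in bond order. The blind forecast that the transition state would be central does not hold: this is an early transition state.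

I follow the path itself. The path runs in one stage. Along the path N3-C2 and N4-C8 change together.

That leaves the energy. What follows is free energy (low modes after Grimme, 1 atm) at ωB97M-V/def2-TZVP on geometries from B3LYP-D3(BJ)/def2-SVP in the gas phase, with each barrier counted from the complex of the two partners, wherever nothing else is named. What does it cost to bend each partner into its shape at the saddle point? The electronic distortion energy of partner B at B3LYP-D3(BJ)/def2-SVP in the gas phase, 8.5 kcal/mol, is smaller than that of partner A, 22.3 kcal/mol. The distorted partners then meet with an electronic interaction energy of -17.1 kcal/mol between the two distorted partners at the transition state at B3LYP-D3(BJ)/def2-SVP in the gas phase. The electronic profile carries a barrier of 13.6 kcal/mol in electronic energy above the separated molecules at B3LYP-D3(BJ)/def2-SVP in the gas phase. The step as a whole comes out with a reaction energy that comes to -13.0 kcal/mol in free energy (low modes after Grimme, 1 atm) between the minima at the two ends of the path at ωB97M-V/def2-TZVP//B3LYP-D3(BJ)/def2-SVP in the gas phase.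

One quantity remains, the climb from the complex. The calculation gives a barrier of 28.4 kcal/mol in free energy (low modes after Grimme, 1 atm) above the complex of the two partners at ωB97M-V/def2-TZVP//B3LYP-D3(BJ)/def2-SVP in the gas phase. The blind forecast of 26.0 kcal/mol for the barrier in free energy (low modes after Grimme, 1 atm) above the complex of the two partners at ωB97M-V/def2-TZVP//B3LYP-D3(BJ)/def2-SVP in the gas phase turned out 2.4 kcal/mol too low.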